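The question is how high the barrier of this step stands, and how far that number differs from one level of theory to another.

In the six-membered ring of `C[C@H:1]1[CH:3]=[C:9](c2ccco2)[CH2:6][C:8](=O)[O:2]1`, C1 carries a methyl group and is joined to the ring oxygen O2. C8 is the carbonyl carbon of the ester group, C6 is a methylene between C8 and C9, C9 carries the furan ring, and C3 shares the ring double bond with C9. The whole step is `C[C@H:1]1[CH:3]=[C:9](c2ccco2)[CH2:6][C:8](=O)[O:2]1>>C/[CH:1]=[CH:3]\[C:9](c1ccco1)=[CH2:6].O=[C:8]=[O:2]`. C6-C8 and C1-O2 break. C6-C9 and C3-C1 rise to double bonds, O2-C8 rises to a double bond, and C9-C3 drops to a single bond. On the right of the arrow, C8 and O2 belong to carbon dioxide, while the methyl group and the furan ring stay on the diene. The step drawn here, read from left to right, is a retro-hetero-Diels-Alder loss of carbon dioxide from a 3,6-dihydro-2-pyranone to a diene.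

The saddle point and the minima on both sides were optimised at B3LYP-D3(BJ)/def2-SVP, and each other level is a single point on those geometries. How high is the barrier at each level, and which way does each single point differ from the geometry's own level? Energies are given in electronic energy at B3LYP-D3(BJ)/def2-SVP in the gas phase, unless something else is named, and a barrier is counted from the reactant at its lowest located minimum.

For the step as drawn, the calculation finds a barrier in electronic energy above the reactant at its lowest located minimum at B3LYP-D3(BJ)/def2-SVP in the gas phase that comes to 40.7 kcal/mol. A change of basis set comes next, with B3LYP-D3(BJ)/6-31G(d). That single point gives a barrier in electronic energy above the reactant at its lowest located minimum at B3LYP-D3(BJ)/6-31G(d)//B3LYP-D3(BJ)/def2-SVP in the gas phase that comes to 39.7 kcal/mol. Another functional on the basis set of the geometry is PBE0-D3(BJ)/def2-SVP. Its single point has a barrier in electronic energy above the reactant at its lowest located minimum at PBE0-D3(BJ)/def2-SVP//B3LYP-D3(BJ)/def2-SVP in the gas phase that comes to 46.1 kcal/mol. Two levels remain, M06-2X/def2-TZVP and ωB97M-V/def2-TZVP. Their single points yield a barrier in electronic energy above the reactant at its lowest located minimum at M06-2X/def2-TZVP//B3LYP-D3(BJ)/def2-SVP in the gas phase that comes to 49.1 kcal/mol, and a barrier in electronic energy above the reactant at its lowest located minimum at ωB97M-V/def2-TZVP//B3LYP-D3(BJ)/def2-SVP in the gas phase that comes to 48.0 kcal/mol.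

Now the reaction energies, taken in the same order. The geometry's own level has a reaction energy of 7.8 kcal/mol in electronic energy between the separate, relaxed molecules of the two sides at B3LYP-D3(BJ)/def2-SVP in the gas phase. The change of basis set gives a reaction energy of 8.7 kcal/mol in electronic energy between the separate, relaxed molecules of the two sides at B3LYP-D3(BJ)/6-31G(d)//B3LYP-D3(BJ)/def2-SVP in the gas phase. The next single point has a reaction energy of 14.5 kcal/mol in electronic energy between the separate, relaxed molecules of the two sides at PBE0-D3(BJ)/def2-SVP//B3LYP-D3(BJ)/def2-SVP in the gas phase. The remaining two yield a reaction energy of 6.4 kcal/mol in electronic energy between the separate, relaxed molecules of the two sides at M06-2X/def2-TZVP//B3LYP-D3(BJ)/def2-SVP in the gas phase, and a reaction energy of 6.7 kcal/mol in electronic energy between the separate, relaxed molecules of the two sides at ωB97M-V/def2-TZVP//B3LYP-D3(BJ)/def2-SVP in the gas phase.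

Each single point can now be set beside the geometry's own barrier, in the same order. With the basis set changed, set against B3LYP-D3(BJ)/def2-SVP, B3LYP-D3(BJ)/6-31G(d)//B3LYP-D3(BJ)/def2-SVP lowers the barrier, counted from the reactant at its lowest located minimum, by 1.1 kcal/mol, both in electronic energy in the gas phase. Next, set against B3LYP-D3(BJ)/def2-SVP, PBE0-D3(BJ)/def2-SVP//B3LYP-D3(BJ)/def2-SVP raises the barrier, counted from the reactant at its lowest located minimum, by 5.4 kcal/mol, both in electronic energy in the gas phase. Then, set against B3LYP-D3(BJ)/def2-SVP, M06-2X/def2-TZVP//B3LYP-D3(BJ)/def2-SVP raises the barrier, counted from the reactant at its lowest located minimum, by 8.4 kcal/mol, both in electronic energy in the gas phase. Closing the series, set against B3LYP-D3(BJ)/def2-SVP, ωB97M-V/def2-TZVP//B3LYP-D3(BJ)/def2-SVP raises the barrier, counted from the reactant at its lowest located minimum, by 7.3 kcal/mol, both in electronic energy in the gas phase.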